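`Fc1cccc([C:8]2=[C:7](C(F)(F)F)[C@@H:6]3CC[C@H:3]2[C:1]3=[O:2])c1>>[O+:2]#[C-:1].Fc1cccc([C:8]2=[CH:3]CC[CH:6]=[C:7]2C(F)(F)F)c1`

`FC(F)(F)O[C:8]1=[C:7](C(F)(F)F)[C@H:6]2CC[C@@H:3]1[C:1]2=[O:2]>>[O+:2]#[C-:1].FC(F)(F)O[C:8]1=[CH:3]CC[CH:6]=[C:7]1C(F)(F)F`

The two reactions shown share their class: either one, taken from left to right as drawn, is a cheletropic loss of carbon monoxide from a cyclic ketone to a diene.

Same in both the 3-fluorophenyl member and the trifluoromethoxy member: the left-hand side is one molecule, a bridged bicyclic ketone. Its six-membered carbon ring holds C3, C8, C7, C6 and two methylene carbons. The carbonyl carbon C1 bridges C3 and C6, with O2 on C1, and C7 carries a trifluoromethyl group. The right-hand side is two molecules: carbon monoxide, made of C1 and O2, and the diene, a six-membered ring with two carbon-carbon double bonds.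

Bonds gone, for both reactions: C3-C1 breaks and C6-C1 breaks, so C1 has no bond to the ring on the right-hand side. C3-C8 rises to a double bond, and C7-C6 rises to a double bond. C8-C7 drops to a single bond. C1-O2 is drawn double on the left-hand side and triple on the right-hand side, with a formal plus on O2 and a formal minus on C1.

The one changed group stands on C8: a 3-fluorophenyl ring, bonded through a ring carbon, in the 3-fluorophenyl member; a trifluoromethoxy group, bonded through its oxygen, in the trifluoromethoxy member. So the group sits directly on an atom whose bonds change, on each side: C8 is an end of both C3-C8 and C8-C7. On the left-hand side C8 is two bonds from C1. On the right-hand side it is an inner carbon of the diene.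

Lower means more negative or less positive, and a lower member is named only where the two differ by more than 1.0 kcal/mol; a reaction energy is, for both members, the difference between the separate, relaxed molecules of the two sides, left-hand side subtracted from right-hand side; what is compared throughout is the electronic reaction energy at B3LYP-D3(BJ)/def2-SVP; structures are not part of the comparison: reactants and products are the gas-phase ones in both media.

In the gas phase the 3-fluorophenyl member shows a reaction energy of 12.6 kcal/mol, the trifluoromethoxy member one of 9.2 kcal/mol; the trifluoromethoxy member's reaction energy is the lower of the two, by 3.4 kcal/mol.

In a conductor-like polarizable continuum model of toluene the reaction energy of the 3-fluorophenyl member is 13.5 kcal/mol and that of the trifluoromethoxy member 9.6 kcal/mol; the difference comes to 3.9 kcal/mol, and the lower value belongs to the trifluoromethoxy member.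

On paper, the trifluoromethoxy member's reaction forwards and the 3-fluorophenyl member's backwards add up to an exchange, whose energy is the trifluoromethoxy member's reaction energy less the 3-fluorophenyl member's.

Between the gas phase and the conductor-like model of toluene the shifts in reaction energy are +0.9 kcal/mol for the 3-fluorophenyl member, +0.4 kcal/mol for the trifluoromethoxy member; with its sign, the difference is -3.4 kcal/mol before and -3.9 kcal/mol after the change, 0.5 kcal/mol apart.

From 264 reactions of this class 320 pairs were formed and counted: a reaction energy shifts by 1.3 kcal/mol in the median, a difference by 0.2 kcal/mol (sizes only); eight in ten differences change by 0.4 kcal/mol at most; a lower member can be named in the gas phase in 192 pairs: in the conductor-like model of toluene the same member is lower in 178, the other in none, and the call is too close in 14; this pair was itself counted.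

If the pair is a new one of this class, the difference in the gas phase is kept as the estimate in the conductor-like model of toluene, with 0.4 kcal/mol either way covering eight cases out of ten; in 178 of the 192 ranked pairs the lower member stays the same; single reaction energies are shifted at least twice as much, 1.3 kcal/mol against 0.2 kcal/mol in the median; whether the continuum model is right in itself, these counts do not say.

Carried over unchanged, this pair's difference would be off by 0.5 kcal/mol, outside the 0.4 kcal/mol allowed; in the gas phase as in the conductor-like model of toluene, the lower reaction energy belongs to the trifluoromethoxy member.

How often such an estimate holds was counted on some computed cases of the class; for further cases it may hold less often.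

On the same geometries the more reliable ωB97M-V/def2-TZVP gives gas-phase reaction energies of +8.1 kcal/mol for the 3-fluorophenyl member and +5.3 kcal/mol for the trifluoromethoxy member.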